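Notes to self on the addition of `COc1ccc(C#[N+][O-])cc1` to `CC1=CC1`, giving `COc1ccc(C2=NO[C@H]3C[C@@]23C)cc1`. Labelled version, so the atoms are fixed: `COc1ccc([C:7]#[N+:2][O-:9])cc1.C[C:5]1=[CH:8]C1>>COc1ccc([C:7]2=[N:2][O:9][C@H:8]3C[C@@:5]23C)cc1`.

What sits where, read straight off the drawings. C7 is the carbon of the nitrile oxide group. It hangs on a benzene ring that carries a methoxy group at the opposite position. C7 is drawn with a triple bond to N2, N2 bears the formal positive charge, and O9 at the end bears the formal negative charge. The other partner is a ring of three carbons with one double bond, C5-C8. C5 carries a methyl group, C8 carries a hydrogen, and the third ring member is a methylene group joined to both.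

Bonds that change. C7-C5 forms and O9-C8 forms. C7-N2 drops to a double bond. C5-C8 drops to a single bond. The product then has a new ring of five atoms sharing one edge with the small carbon ring, which stays closed. The methyl-bearing carbon ends up bonded to the aryl-bearing carbon, and the hydrogen-bearing carbon ends up bonded to oxygen. The reacting atoms C7, N2, O9, C8 and C5 form a ring of five atoms at the transition state.

Questions to carry along the path. How many stages does the path have? Where on it does the transition state lie? How far has each new bond come there? How high is the barrier?

Conventions, so I do not mix things up later: barriers are counted from the complex of the two partners; unless something else is named they are given in electronic energy, in the gas phase, at B3LYP-D3(BJ)/def2-SVP. Also, the bond orders are of Wiberg's kind, in the IAO basis.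

On the number of stages, the path has a single stage. That leaves one saddle point to locate, and the transition state comes at 26% of the stretch of the path in which the bonds change. Judged by how far the bond changes have come, the transition state is early.

Now walk it from the reactant end. The thing to look at near the top is the pair of gaps across which the new bonds must close, one carbon to carbon, one oxygen to carbon. In the calculation, at 25% of the stretch of the path in which the bonds change the electronic energy at B3LYP-D3(BJ)/def2-SVP in the gas phase is 14.4 kcal/mol above the complex of the two partners, with C7-C5 at 2.32 Å (bond order 0.21), O9-C8 at 2.35 Å (0.19). As for the two new bonds against each other, C7-C5 and O9-C8 are about equally far along at the transition state.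

The climb itself comes out as a barrier of 14.4 kcal/mol in electronic energy above the complex of the two partners at B3LYP-D3(BJ)/def2-SVP in the gas phase. Single points on the same geometries give a barrier of 16.9 kcal/mol in electronic energy above the complex of the two partners at ωB97M-V/def2-TZVP//B3LYP-D3(BJ)/def2-SVP in the gas phase.

Where does each new bond pass its midpoint? For the carbon-carbon one, C7-C5 is half changed at 44% of the stretch of the path in which the bonds change. For the oxygen-carbon one, O9-C8 is half changed at 51% of that stretch.

Next stop is on the product side of the path. Look again at the same two distances and their bond orders, and at where the energy stands against the complex. The computed path shows that at 75% of the stretch of the path in which the bonds change the electronic energy at B3LYP-D3(BJ)/def2-SVP in the gas phase is 21.3 kcal/mol below the complex of the two partners, with C7-C5 at 1.70 Å (bond order 0.87), O9-C8 at 1.86 Å (0.71).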